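Start with what sits on the reacting atoms. In `C/[N+:8]([O-:4])=[CH:7]/c1cccc(Cl)c1` the carbon C7 carries one hydrogen and the chlorophenyl ring, with the chlorine meta to the point of attachment. N8 carries a methyl group and a formal positive charge, and O4 bears the formal negative charge and has N8 as its only neighbour. The other molecule, `C[C:9]#[CH:2]`, is a terminal alkyne: C2 has a hydrogen, C9 has a methyl group.

The product `C[N:8]1[O:4][C:9](C)=[CH:2][C@H:7]1c1cccc(Cl)c1` tells which ends meet. C7-C2 forms and O4-C9 forms, so the hydrogen-bearing alkyne carbon goes to the carbon next to the aryl group, and the methyl-bearing alkyne carbon goes to the oxygen. C7-N8 drops to a single bond, and C2-C9 drops to a double bond that stays inside the new ring. As drawn, the product ring has five members, with nitrogen and oxygen side by side, and C7 becomes a stereocentre holding the aryl group. At the saddle point the reacting atoms form a ring of five atoms.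

The saddle point and the minima on both sides were optimised at B3LYP-D3(BJ)/def2-SVP; every other level is a single point on those geometries. How high is the barrier at the geometry's own level? What do the other levels make of the same step, and what does each say about the reaction energy?

A word on bookkeeping comes in here: barriers are counted from the separated molecules; unless something else is named they are given in electronic energy, in the gas phase, at B3LYP-D3(BJ)/def2-SVP. For the climb to the saddle point, with the saddle point and the minima on both sides kept as optimised at B3LYP-D3(BJ)/def2-SVP, the barrier in electronic energy above the separated molecules in the gas phase comes to 11.7 kcal/mol at B3LYP-D3(BJ)/def2-SVP, 16.3 kcal/mol at B3LYP-D3(BJ)/def2-TZVP, 14.3 kcal/mol at PBE0-D3(BJ)/def2-TZVP, 15.5 kcal/mol at ωB97M-V/def2-TZVP, 16.8 kcal/mol at ωB97X-D/6-311+G(d,p) and 18.3 kcal/mol at ωB97X-D/def2-TZVP.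

Now the energy change across the whole step, taken in the same order of levels. The geometry's own level yields a reaction energy in electronic energy between the separate, relaxed molecules of the two sides at B3LYP-D3(BJ)/def2-SVP in the gas phase that comes to -44.7 kcal/mol. Keeping that name and changing the basis set leads to a reaction energy in electronic energy between the separate, relaxed molecules of the two sides at B3LYP-D3(BJ)/def2-TZVP//B3LYP-D3(BJ)/def2-SVP in the gas phase that comes to -38.1 kcal/mol. Next in line stands a reaction energy in electronic energy between the separate, relaxed molecules of the two sides at PBE0-D3(BJ)/def2-TZVP//B3LYP-D3(BJ)/def2-SVP in the gas phase that comes to -47.3 kcal/mol. Then there is a reaction energy in electronic energy between the separate, relaxed molecules of the two sides at ωB97M-V/def2-TZVP//B3LYP-D3(BJ)/def2-SVP in the gas phase that comes to -47.7 kcal/mol. The last pair share a name and differ in basis set. One of them has a reaction energy in electronic energy between the separate, relaxed molecules of the two sides at ωB97X-D/6-311+G(d,p)//B3LYP-D3(BJ)/def2-SVP in the gas phase that comes to -45.6 kcal/mol. Its partner has a reaction energy in electronic energy between the separate, relaxed molecules of the two sides at ωB97X-D/def2-TZVP//B3LYP-D3(BJ)/def2-SVP in the gas phase that comes to -45.1 kcal/mol.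

That leaves the shifts of the barrier against the geometry's own level, again level by level. To begin, going from B3LYP-D3(BJ)/def2-SVP to B3LYP-D3(BJ)/def2-TZVP//B3LYP-D3(BJ)/def2-SVP, in electronic energy in the gas phase, raises the barrier, counted from the separated molecules, by 4.5 kcal/mol. Likewise, going from B3LYP-D3(BJ)/def2-SVP to PBE0-D3(BJ)/def2-TZVP//B3LYP-D3(BJ)/def2-SVP, in electronic energy in the gas phase, raises the barrier, counted from the separated molecules, by 2.5 kcal/mol. In turn, going from B3LYP-D3(BJ)/def2-SVP to ωB97M-V/def2-TZVP//B3LYP-D3(BJ)/def2-SVP, in electronic energy in the gas phase, raises the barrier, counted from the separated molecules, by 3.8 kcal/mol. For the remaining pair, going from B3LYP-D3(BJ)/def2-SVP to ωB97X-D/6-311+G(d,p)//B3LYP-D3(BJ)/def2-SVP, in electronic energy in the gas phase, raises the barrier, counted from the separated molecules, by 5.0 kcal/mol. Finally, going from B3LYP-D3(BJ)/def2-SVP to ωB97X-D/def2-TZVP//B3LYP-D3(BJ)/def2-SVP, in electronic energy in the gas phase, raises the barrier, counted from the separated molecules, by 6.5 kcal/mol.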